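Exam question: what are the two molecules of the step `CC(=O)O[B:7](OC(C)=O)[CH2:6][C:4](C)=[O:2]>>CC(=O)O[B:7](OC(C)=O)[O:2][C:4](C)=[CH2:6]`, and which bonds differ between them?

On the reactant side, boron B7 carries two acetoxy groups, each joined through its single-bonded oxygen, and the methylene carbon C6 as its third neighbour. C6 is bonded in turn to the carbonyl carbon C4, which also bears a methyl group and the double-bonded oxygen O2. As drawn, from left to right, this step is a 1,3-shift of boron from carbon to oxygen in an alpha-boryl ketone. The reactant is a methyl ketone whose other alpha carbon, C6, holds the diacetoxyboryl group and two hydrogens. The product is a boron enolate, in which all three neighbours of B7 are oxygens: one from each acetoxy group, and O2. O2 now bridges B7 and C4, and C4 is bonded to the methyl group and to C6, a methylene end with two hydrogens and no bond to boron. Neither molecule holds a ring. On the product side B7-O2 is the new bond, formed between boron and the former carbonyl oxygen, and B7-C6 breaks. C6-C4 rises to a double bond. C4-O2 drops to a single bond.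

Reaction energies are differences between the reactant and the product, each at its lowest located minimum; only the level of the energy changes: the geometries are those of B3LYP-D3(BJ)/def2-SVP; the energies are electronic, in the gas phase. At M06-2X/def2-TZVP this step's reaction energy is -13.9 kcal/mol; at ωB97M-V/def2-TZVP it is -10.6 kcal/mol; that is a shift of +3.3 kcal/mol. For this class (68 counted steps), shifts run from +2.5 kcal/mol to +3.6 kcal/mol in eight cases of ten, with a median of +2.8 kcal/mol; this step is among those counted and lies inside that span. Given a further step of the class, the estimate of the reaction energy at ωB97M-V/def2-TZVP is the value at M06-2X/def2-TZVP plus 2.8 kcal/mol, with a margin of 0.8 kcal/mol, that span's farthest reach from its median; what the margin covers is the shift's spread among the counted steps, not the error of either level. This step by the rule: -13.9 kcal/mol plus 2.8 kcal/mol comes to -11.1 kcal/mol; the calculation at ωB97M-V/def2-TZVP has -10.6 kcal/mol, 0.5 kcal/mol away, inside the margin.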